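`C[Se@:5](=[O:4])[C:8](C)(C)[CH2:9]c1c(F)c(F)c(F)c(F)c1F`

H9-O4 has to form, while H9-C9 and C8-Se5 have to break, and you can read all three changes off this reaction: `C[Se@:5](=[O:4])[C:8](C)(C)[CH2:9]c1c(F)c(F)c(F)c(F)c1F>>C[Se:5][OH:4].C[C:8](C)=[CH:9]c1c(F)c(F)c(F)c(F)c1F`. The step drawn here, read from left to right, is a selenoxide syn elimination. What are you looking at on the left? A single molecule, `C[Se@:5](=[O:4])[C:8](C)(C)[CH2:9]c1c(F)c(F)c(F)c(F)c1F`. Its selenium atom, Se5, is a stereocentre as drawn, and it carries a methyl group, a double bond to O4 and a single bond to C8. And C8? That carbon bears Se5, two methyl groups and C9, and it has no hydrogen of its own. C9 is a methylene carbon: it bears C8, H9, a second hydrogen and a benzene ring with a fluorine atom on each of the five remaining ring carbons. Now trace the chain C9, C8, Se5, O4: these four atoms are linked in a row, with H9 bonded at the C9 end, and its new bond forms to O4 at the other end. What is new on the right? C9-C8 rises to a double bond in `C[C:8](C)=[CH:9]c1c(F)c(F)c(F)c(F)c1F`, where C8 bears its two methyl groups and C9 bears the ring and one hydrogen. In the other product, `C[Se:5][OH:4]`, O4 bears the former H9 and has only a single bond to Se5. In this class one molecule passes through the saddle point; level, geometries and harmonic frequencies: B3LYP-D3(BJ)/def2-SVP, gas phase; both barriers count from the reactant at its lowest located minimum. A barrier with zero-point energy is the electronic barrier plus the change in the energy that vibrations retain at absolute zero. This step has an electronic barrier of 16.4 kcal/mol; with zero-point energy it stands at 13.0 kcal/mol: a correction of -3.4 kcal/mol. Four in five corrections among 158 counted steps of this class fall between -3.9 kcal/mol and -3.1 kcal/mol; the median is -3.6 kcal/mol; the step told here lies inside that range. With 3.6 kcal/mol taken off, the electronic barrier met the barrier with zero-point energy within 0.5 kcal/mol in at least four of five counted steps; the same serves for a further step of the class. On this step the rule predicts 12.8 kcal/mol, the calculation finds 13.0 kcal/mol, 0.2 kcal/mol away, inside the margin.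

How often such an estimate holds was counted on some computed cases of the class; for further cases it may hold less often.

With the geometries unchanged, a better level, ωB97M-V/def2-TZVP, gives this step an electronic barrier of 24.1 kcal/mol.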